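Notes on this step, reading the groups straight off the drawing: `CC(=O)[N-:8][N+:9](C)=[CH2:4].C[C:2](C#N)=[CH2:5]>>CC(=O)[N:8]1[N:9](C)[CH2:4][C@@:2](C)(C#N)[CH2:5]1`. In `[CH2:4]=[N+:9](C)[N-:8]C(C)=O` an acetyl group sits on N8, which carries the formal negative charge. Next to it, N9 carries the formal positive charge and a methyl group, and it is double-bonded to the methylene carbon C4. In `[CH2:5]=[C:2](C)C#N`, C2 bears a methyl group and a cyano group, and its double bond runs to the methylene carbon C5. The step drawn here, read from left to right, is a 1,3-dipolar cycloaddition of an azomethine imine to an alkene.

Two bonds form. C4-C2 is a new bond, joining the methylene carbon on N9 to the carbon with the methyl and cyano groups. N8-C5 is a new bond, joining the acetyl-bearing nitrogen to the alkene's methylene end. C4-N9 drops to a single bond. C2-C5 drops to a single bond. What is new in `CC(=O)[N:8]1[CH2:5][C@:2](C)(C#N)[CH2:4][N:9]1C` is a five-membered ring with the two nitrogens bonded to each other and neutral. C2 is now a stereocentre with four carbon neighbours, and C4 and C5 are the ring methylene carbons on either side of it.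

The two barriers told here count from the separated molecules; in this class two molecules meet at the saddle point; all at B3LYP-D3(BJ)/def2-SVP in the gas phase, the geometries and harmonic frequencies too. The zero-point energy is the vibrational energy left at absolute zero; the saddle point's share less the starting point's is added to the electronic barrier. With zero-point energy the barrier of this step reads 4.8 kcal/mol, in electronic energy 3.3 kcal/mol: they differ by the correction, +1.5 kcal/mol. Counted over 101 of the class's steps, the correction has a median of +1.5 kcal/mol; the middle four fifths reach from +1.2 kcal/mol to +1.7 kcal/mol; the step told here lies inside that range. To estimate a further step of this class, add 1.5 kcal/mol to its electronic barrier and expect to be within 0.3 kcal/mol, as for at least four in five counted steps. Checked on this step itself: 4.8 kcal/mol from the rule, 4.8 kcal/mol from the calculation, a distance of 0.0 kcal/mol, inside the margin.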